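`[CH2:8]=[S+:7][O-:9].FC(F)(F)[C:5]#[CH:1]>>FC(F)(F)[C:5]1=[CH:1][CH2:8][S:7][O:9]1`

`[CH2:8]=[S+:7][O-:9].Fc1c(F)c(F)c([C:5]#[CH:1])c(F)c1F>>Fc1c(F)c(F)c([C:5]2=[CH:1][CH2:8][S:7][O:9]2)c(F)c1F`

Each of the two reactions drawn here, read from left to right, is a 1,3-dipolar cycloaddition of a sulfine (a thiocarbonyl oxide) to an alkyne.

The single change between the two structures is the group on C5. The trifluoromethyl member has a trifluoromethyl group there, a carbon carrying three fluorines. The pentafluorophenyl member has a pentafluorophenyl group, a benzene ring with five fluorines, joined to C5 through its one ring carbon that has no fluorine. The sulfine is the same molecule in both members: a methylene carbon, C8, double-bonded to S7, and S7 single-bonded to O9, with a formal plus charge on S7 and a formal minus charge on O9. The partner in each member is a terminal alkyne, in which C1 carries one hydrogen and is triple-bonded to C5. In both reactions two new bonds form, C8-C1 and O9-C5, so the two ends of the sulfine join the two alkyne carbons. No bond breaks outright as drawn. C8-S7 drops to a single bond, and C1-C5 drops to a double bond. The changed group sits directly on a reacting atom: C5 is the carbon that takes the new bond to O9. The products are neutral rings of five atoms, running O9, S7, C8, C1, C5, with sulfur and oxygen side by side. In each product the group stands on C5, the ring carbon between O9 and C1.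

Both levels use one set of geometries, optimised at B3LYP-D3(BJ)/def2-SVP; either member's barrier starts from the separated molecules; two barriers that lie 1.0 kcal/mol or less apart count as too close to call; electronic energy and the gas phase apply to every barrier here.

For the trifluoromethyl member the barrier at B3LYP-D3(BJ)/def2-SVP is 10.3 kcal/mol, for the pentafluorophenyl member it is 8.5 kcal/mol: the two lie 1.8 kcal/mol apart, and the pentafluorophenyl member has the lower barrier.

The trifluoromethyl member's barrier stands at 19.9 kcal/mol and the pentafluorophenyl member's at 19.7 kcal/mol at ωB97M-V/def2-TZVP; with 0.2 kcal/mol between the two, the barriers are too close to call.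

The change from B3LYP-D3(BJ)/def2-SVP to ωB97M-V/def2-TZVP moves the trifluoromethyl member's barrier by +9.6 kcal/mol and the pentafluorophenyl member's by +11.2 kcal/mol; the gap, the pentafluorophenyl member's barrier less the trifluoromethyl member's, goes from -1.8 kcal/mol to -0.2 kcal/mol: a move of 1.6 kcal/mol.

Taking the counted pairs of the class together, 562 pairs of 457 reactions, by size, the median move is 10.3 kcal/mol for a barrier and 0.5 kcal/mol for a gap, and eight gaps of ten move by 1.1 kcal/mol or less; counted over the 276 pairs whose gap is called at B3LYP-D3(BJ)/def2-SVP: the same order at ωB97M-V/def2-TZVP in 214, the other order in none, too close to call in 62; the count takes in this pair too.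

With a further pair of the class in view, carry the gap over from B3LYP-D3(BJ)/def2-SVP to ωB97M-V/def2-TZVP unchanged and allow 1.1 kcal/mol, which covers eight cases of ten; against a gap's 0.5 kcal/mol, a barrier's own median move is 10.3 kcal/mol: twice as much or more; these numbers are on the change of level alone, not on how true either level is.

Here the gap moves by 1.6 kcal/mol, which is beyond the allowance of 1.1 kcal/mol; the pair's order, called at B3LYP-D3(BJ)/def2-SVP, comes too close to call at ωB97M-V/def2-TZVP.

How often such an estimate holds was counted on some computed cases of the class; for further cases it may hold less often.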